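I start with the groups on the reacting atoms. In `C=C/[CH:7]=[N+:2](/C)[O-:8]`, C7 carries a vinyl group and one hydrogen, N2 carries a methyl group, and O8 sits on N2 with the negative charge. In `C[C:4](C)=[CH:6]CC#N`, C4 carries two methyl groups and C6 carries one hydrogen and the cyanomethyl group. So the alkene has two different ends.

C7 and O8 must each bond to one of those ends. I see two pairings. In the first, C7-C4 forms and O8-C6 forms, and the cyanomethyl-bearing carbon ends up at oxygen: `C=C/[CH:7]=[N+:2](/C)[O-:8].C[C:4](C)=[CH:6]CC#N>>C=C[C@@H:7]1[N:2](C)[O:8][C@@H:6](CC#N)[C:4]1(C)C`. In the second, C7-C6 forms and O8-C4 forms, and it ends up at carbon: `C=C/[CH:7]=[N+:2](/C)[O-:8].C[C:4](C)=[CH:6]CC#N>>C=C[C@H:7]1[N:2](C)[O:8][C:4](C)(C)[C@H:6]1CC#N`. In both pairings C7-N2 drops to a single bond and C4-C6 drops to a single bond. Each product is a ring of five atoms.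

Each pairing also comes as endo and exo. That makes four paths, and I name them by those two marks. The endo path at oxygen leads to `C=C[C@@H]1N(C)O[C@@H](CC#N)C1(C)C` and the exo path at oxygen to `C=C[C@@H]1N(C)O[C@H](CC#N)C1(C)C`. The exo path at carbon leads to `C=C[C@@H]1[C@H](CC#N)C(C)(C)ON1C` and the endo path at carbon to `C=C[C@H]1[C@H](CC#N)C(C)(C)ON1C`.

What would the structures lead one to expect? The forecaster reasoned that C4 with its two methyl groups would meet O8 at less cost than it would meet C7. It reasoned that O8 would pair naturally with the cation-stabilizing end of the alkene. The forecaster expected that both paths at carbon would have barriers below both paths at oxygen. It thought that an exo approach would avoid the cost of an endo one. The forecaster reasoned that the saturated linker of the cyanomethyl group would offer nothing in return. The forecaster expected that exo would lie below endo within each pairing.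

Unless something else is named, an energy here is an electronic energy at ωB97M-V/def2-TZVP on geometries from B3LYP-D3(BJ)/def2-SVP in the gas phase and a barrier is counted from the separated molecules. The blind forecast that the barriers would rise in the order the exo cyanomethyl-bearing carbon at carbon path, the endo cyanomethyl-bearing carbon at carbon path, the exo cyanomethyl-bearing carbon at oxygen path and the endo cyanomethyl-bearing carbon at oxygen path holds as far as the calculation tells them apart: in rising order of the barrier in electronic energy above the separated molecules at ωB97M-V/def2-TZVP//B3LYP-D3(BJ)/def2-SVP in the gas phase: the exo cyanomethyl-bearing carbon at carbon path, 14.1 kcal/mol, and the endo cyanomethyl-bearing carbon at carbon path, 14.6 kcal/mol, about the same; the exo cyanomethyl-bearing carbon at oxygen path, 17.4 kcal/mol; the endo cyanomethyl-bearing carbon at oxygen path, 20.2 kcal/mol.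

The exo cyanomethyl-bearing carbon at carbon path and the endo cyanomethyl-bearing carbon at carbon path lie too close to name a winner. Side by side, the barrier in electronic energy above the separated molecules at ωB97M-V/def2-TZVP//B3LYP-D3(BJ)/def2-SVP in the gas phase of the exo cyanomethyl-bearing carbon at carbon path and that of the endo cyanomethyl-bearing carbon at carbon path lie 0.5 kcal/mol apart, which counts as about the same. Across the two pairings, the barrier in electronic energy above the separated molecules at ωB97M-V/def2-TZVP//B3LYP-D3(BJ)/def2-SVP in the gas phase of the exo cyanomethyl-bearing carbon at carbon path lies 3.3 kcal/mol below that of the exo cyanomethyl-bearing carbon at oxygen path. For the endo path at oxygen, the barrier in electronic energy above the separated molecules at ωB97M-V/def2-TZVP//B3LYP-D3(BJ)/def2-SVP in the gas phase of the endo cyanomethyl-bearing carbon at oxygen path lies 6.1 kcal/mol above that of the exo cyanomethyl-bearing carbon at carbon path.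

Now the transition states. The bond orders are of Wiberg's kind, in the IAO basis and the charges are IAO charges, at B3LYP-D3(BJ)/def2-SVP. The transition state is central in all four paths. Each path gets the same two questions: how far have the forming bonds come, and do they keep pace?

I begin with the endo path at oxygen. The two forming bonds have made 42% of their change in bond order on average at the transition state of the endo cyanomethyl-bearing carbon at oxygen path, with a synchronicity of 0.97 at the transition state of the endo cyanomethyl-bearing carbon at oxygen path. O8-C6 and C7-C4 are about equally far along at the transition state of the endo cyanomethyl-bearing carbon at oxygen path.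

On to the exo path at oxygen. The two forming bonds have made 43% of their change in bond order on average at the transition state of the exo cyanomethyl-bearing carbon at oxygen path, with a synchronicity of 0.98 at the transition state of the exo cyanomethyl-bearing carbon at oxygen path. O8-C6 and C7-C4 are about equally far along at the transition state of the exo cyanomethyl-bearing carbon at oxygen path.

Now the exo path at carbon. The two forming bonds have made 41% of their change in bond order on average at the transition state of the exo cyanomethyl-bearing carbon at carbon path, with a synchronicity of 0.99 at the transition state of the exo cyanomethyl-bearing carbon at carbon path. At the transition state of the exo cyanomethyl-bearing carbon at carbon path, O8-C4 and C7-C6 are about equally far along.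

Then the endo path at carbon. The two forming bonds have made 43% of their change in bond order on average at the transition state of the endo cyanomethyl-bearing carbon at carbon path, with a synchronicity of 0.98 at the transition state of the endo cyanomethyl-bearing carbon at carbon path. C7-C6 and O8-C4 are about equally far along at the transition state of the endo cyanomethyl-bearing carbon at carbon path.

What about the charges on three of the atoms that meet? On the endo path at oxygen the atoms carry -0.42 e on O8 at the transition state of the endo cyanomethyl-bearing carbon at oxygen path, -0.02 e on C4 and -0.05 e on C6. On the exo path at oxygen they carry -0.42 e on O8 at the transition state of the exo cyanomethyl-bearing carbon at oxygen path, -0.02 e on C4 and -0.05 e on C6. On the exo path at carbon I find -0.43 e on O8 at the transition state of the exo cyanomethyl-bearing carbon at carbon path, -0.19 e on C6 and 0.11 e on C4. On the endo path at carbon I find -0.43 e on O8 at the transition state of the endo cyanomethyl-bearing carbon at carbon path, -0.19 e on C6 and 0.11 e on C4.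

The calculation also holds a second set of barriers. I note a barrier on the exo cyanomethyl-bearing carbon at carbon path of 9.5 kcal/mol in electronic energy above the separated molecules at B3LYP-D3(BJ)/def2-SVP in the gas phase. Next comes a barrier on the endo cyanomethyl-bearing carbon at carbon path of 10.5 kcal/mol in electronic energy above the separated molecules at B3LYP-D3(BJ)/def2-SVP in the gas phase. Then I have a barrier on the exo cyanomethyl-bearing carbon at oxygen path of 12.8 kcal/mol in electronic energy above the separated molecules at B3LYP-D3(BJ)/def2-SVP in the gas phase. Last I note a barrier on the endo cyanomethyl-bearing carbon at oxygen path of 15.1 kcal/mol in electronic energy above the separated molecules at B3LYP-D3(BJ)/def2-SVP in the gas phase.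

Now the products. I write down a reaction energy on the endo cyanomethyl-bearing carbon at oxygen path of -31.8 kcal/mol in electronic energy between the separate, relaxed molecules of the two sides at ωB97M-V/def2-TZVP//B3LYP-D3(BJ)/def2-SVP in the gas phase. Next comes a reaction energy on the exo cyanomethyl-bearing carbon at oxygen path of -31.2 kcal/mol in electronic energy between the separate, relaxed molecules of the two sides at ωB97M-V/def2-TZVP//B3LYP-D3(BJ)/def2-SVP in the gas phase. Then I have a reaction energy on the exo cyanomethyl-bearing carbon at carbon path of -30.2 kcal/mol in electronic energy between the separate, relaxed molecules of the two sides at ωB97M-V/def2-TZVP//B3LYP-D3(BJ)/def2-SVP in the gas phase. I finish the set with a reaction energy on the endo cyanomethyl-bearing carbon at carbon path of -33.0 kcal/mol in electronic energy between the separate, relaxed molecules of the two sides at ωB97M-V/def2-TZVP//B3LYP-D3(BJ)/def2-SVP in the gas phase.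

Does the reaction energy go along with the barrier here?

Among the four paths, in two of the three pairs that differ in both, the lower barrier in electronic energy above the separated molecules at ωB97M-V/def2-TZVP//B3LYP-D3(BJ)/def2-SVP in the gas phase goes with the lower reaction energy between the separate, relaxed molecules of the two sides, in the other one with the higher: the two do not go one way together; in two further pairs the barrier differs though the reaction energy does not.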